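`C[c:8]1[n:9][n:7](-c2c(F)c(F)c(F)c(F)c2F)[c:5](=O)[o:6]1`

Notes to self on one ring fragmentation with the group on N7 varied.

Start with the drawing. The starting molecule is a five-membered ring of two carbons, two nitrogens and one oxygen, for instance `C[c:8]1[n:9][n:7](-c2c(F)c(F)c(F)c(F)c2F)[c:5](=O)[o:6]1`. Going round it: N7 carries the group that varies, C5 next to it carries the carbonyl oxygen, O6 links C5 to C8, C8 carries a methyl group, and N9 closes the ring between C8 and N7. All four members share this ring and this methyl group.

The step itself, for one member: `C[c:8]1[n:9][n:7](-c2c(F)c(F)c(F)c(F)c2F)[c:5](=O)[o:6]1>>C[C:8]#[N+:9][N-:7]c1c(F)c(F)c(F)c(F)c1F.O=[C:5]=[O:6]`. Two bonds break, C8-O6 and N7-C5. C5 and O6 leave as carbon dioxide, `O=[C:5]=[O:6]`, with C5-O6 drawn as a double bond there. What stays behind, here `C[C:8]#[N+:9][N-:7]c1c(F)c(F)c(F)c(F)c1F`, is an open chain of C8, N9 and N7. C8-N9 is drawn as a triple bond in it, N9 bears the formal plus charge and N7 the formal minus charge.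

So the varied group sits directly on an atom that loses a ring bond. Three members put a six-membered carbon ring on N7. In the pentafluorophenyl member every remaining ring position bears a fluorine. In the 4-acetylphenyl member, `CC(=O)c1ccc(-[n:7]2[n:9][c:8](C)[o:6][c:5]2=O)cc1`, and the 4-(methoxycarbonyl)phenyl member, `COC(=O)c1ccc(-[n:7]2[n:9][c:8](C)[o:6][c:5]2=O)cc1`, one carbonyl-bearing group stands on the ring position opposite the bond to N7. The trifluoromethyl member, `C[c:8]1[n:9][n:7](C(F)(F)F)[c:5](=O)[o:6]1`, stands apart as drawn: N7 is bonded to a single carbon with three fluorines.

From the structures one would expect the barrier to depend on what the group does to the lone pair on N7. The forecaster reasoned that a group pulling electron density off N7 would weaken N7-C5 in the reactant and would stabilise the negative charge forming on N7. The forecaster expected that the pentafluorophenyl member would have the lowest barrier, because its five fluorines would drain the ring and the ring would take up the forming charge by conjugation. The forecaster judged that the trifluoromethyl member would come second, because that group would be a strong acceptor right on N7 but could offer no pi delocalisation. The two para-substituted phenyl members were expected to come behind these, each relying on one remote acceptor. The forecaster reasoned that the ester oxygen would donate back into its own carbonyl, so the 4-acetylphenyl member should sit just below the 4-(methoxycarbonyl)phenyl member.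

Convention for everything below: the level is ωB97M-V/def2-TZVP//B3LYP-D3(BJ)/def2-SVP in the gas phase and the energies are given in electronic energy, unless something else is named; a barrier is counted from the reactant at its lowest located minimum.

Now the barriers. The blind forecast that the barriers would rise in the order the pentafluorophenyl member, the trifluoromethyl member, the 4-acetylphenyl member and the 4-(methoxycarbonyl)phenyl member does not hold: in rising order of the barrier in electronic energy above the reactant at its lowest located minimum at ωB97M-V/def2-TZVP//B3LYP-D3(BJ)/def2-SVP in the gas phase: the trifluoromethyl member, 54.4 kcal/mol; the pentafluorophenyl member, 56.4 kcal/mol; the 4-acetylphenyl member, 59.0 kcal/mol, and the 4-(methoxycarbonyl)phenyl member, 59.2 kcal/mol, about the same. Across the four that makes a range of 4.8 kcal/mol between the lowest and the highest value of the barrier in electronic energy above the reactant at its lowest located minimum at ωB97M-V/def2-TZVP//B3LYP-D3(BJ)/def2-SVP in the gas phase in the series.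

Next quantity, the reaction energy. In rising order of the reaction energy in electronic energy between the separate, relaxed molecules of the two sides at ωB97M-V/def2-TZVP//B3LYP-D3(BJ)/def2-SVP in the gas phase: the trifluoromethyl member, 37.8 kcal/mol; the pentafluorophenyl member, 44.4 kcal/mol; the 4-acetylphenyl member, 47.9 kcal/mol, and the 4-(methoxycarbonyl)phenyl member, 48.0 kcal/mol, about the same.

Does the reaction energy go along with the barrier here?

Among the four members, in every pair that differs in both, the lower barrier in electronic energy above the reactant at its lowest located minimum at ωB97M-V/def2-TZVP//B3LYP-D3(BJ)/def2-SVP in the gas phase goes with the lower reaction energy between the separate, relaxed molecules of the two sides.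

On to the transition states themselves. Bond orders are Wiberg bond orders in the IAO basis, at B3LYP-D3(BJ)/def2-SVP. The transition state is late in all four members. On average the two breaking bonds stand at 69% of their change in bond order at the transition state of the pentafluorophenyl member, and on average the two breaking bonds stand at 70% of their change in bond order at the transition state of the trifluoromethyl member. On average the two breaking bonds stand at 70% of their change in bond order at the transition state of the 4-acetylphenyl member, and on average the two breaking bonds stand at 70% of their change in bond order at the transition state of the 4-(methoxycarbonyl)phenyl member.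

Now the two breaking bonds, one at a time. In rising order of the length of C8-O6 at the transition state: the trifluoromethyl member, 2.17 Å; the 4-(methoxycarbonyl)phenyl member, 2.27 Å, and the 4-acetylphenyl member, 2.27 Å, and the pentafluorophenyl member, 2.28 Å, about the same. In rising order of the length of N7-C5 at the transition state: the pentafluorophenyl member, 1.76 Å, and the 4-(methoxycarbonyl)phenyl member, 1.78 Å, and the 4-acetylphenyl member, 1.78 Å, about the same; the trifluoromethyl member, 1.87 Å.

How evenly do the two bonds change? In rising order of the synchronicity at the transition state: the 4-(methoxycarbonyl)phenyl member, 0.78, and the 4-acetylphenyl member, 0.78, and the pentafluorophenyl member, 0.78, about the same; the trifluoromethyl member, 0.85.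

Then the comparison inside single members. At the transition state of the pentafluorophenyl member, N7-C5 is less advanced than C8-O6. At the transition state of the 4-acetylphenyl member, C8-O6 is further along than N7-C5, and at the transition state of the 4-(methoxycarbonyl)phenyl member, C8-O6 is further along than N7-C5.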